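The forecaster thought first of charge on seeing this step: `c1c(c(cc(c1)-c1noc2c1CCC[C@H]2[N:8]([C@@H](c1ccc(F)cc1)C)CCC[CH2:2][Br:7])OC)-n1cnc(C)c1>>c1c(ccc([C@H]([N+:8]2([CH2:2]CCC2)[C@@H]2CCCc3c2onc3-c2cc(OC)c(-n3cnc(c3)C)cc2)C)c1)F.[Br-:7]`. As drawn, the step is a cyclisation in which an amine displaces bromide from its own chain. The forecaster reasoned that two neutral groups would become a separated cation and anion, with nothing around them to ease the separation. It expected that cost to weigh heavily on the barrier. Closing a five-membered ring should be easy, and the forecaster judged the primary carbon C2 a help. The forecaster thought the two secondary carbons on N8 would be pushed together in the ammonium centre, and it reasoned that this would raise the barrier. The amine was thought to be fairly electron-rich. The forecaster pictured the large framework easing the developing charge. The departing bromide might also feel weak attractions from nearby carbon-hydrogen bonds.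

For the transition state, the forecaster argued that charge separation would cost so much that the carbon-bromine bond should stretch greatly before ionic character paid off. The new nitrogen-carbon bond should be well formed by then, though longer than in the product. The forecaster reasoned that the groups on N8 would keep that bond from being any shorter.

Each of these ideas waits on a number. What has to be known? Three things: the height of the barrier and the state of each changing bond. And what kind of calculation can answer?

A neural network potential named OrbMol v2 produced both geometries and energies. Gas-phase electronic energy is meant, measured from the minimum at the start of the path, save where noted.

How high is the barrier, then? The calculation arrives at a barrier of 29.7 kcal/mol. The blind forecast of 26.0 kcal/mol for the barrier turned out 3.7 kcal/mol too low. For the step as a whole there is a reaction energy of 8.2 kcal/mol between the two end minima, the products staying together as an ion pair. The barrier belongs to one initial conformer.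

Next, the bonds. How far a bond has changed needs a yardstick. The Wiberg bond orders were taken from GFN2-xTB.

What of C2-Br7, the bond that breaks? The reactant shows C2-Br7 of length 1.95 Å at the reactant end of the path, beside C2-Br7 measuring 2.52 Å at the saddle. The guess of 2.60 Å for C2-Br7 lay 0.08 Å too long. The saddle point carries a C2-Br7 bond order of 0.53.

And N8-C2, the bond that forms? The saddle point carries an N8-C2 bond order of 0.34. The product shows an N8-C2 length of 1.53 Å at the product end, beside N8-C2 of length 2.02 Å at the transition state. The forecast of 2.05 Å for N8-C2 proved 0.03 Å too long. The potential mimics ωB97M-V with def2-TZVPD. The reaction energy is uphill only because nothing solvates the ions in the gas phase: in a polar solvent such a ring closure runs downhill, to the ammonium salt.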